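Take a look at what sits on the reacting atoms in `COc1ccc[c:7]([N+:3]#[C-:9])c1>>COc1ccc[c:7]([C:9]#[N:3])c1`. As drawn, from left to right, this step is a rearrangement of an isocyanide to a nitrile.

Which atoms carry the labels? C7 is a carbon of the benzene ring, and in the reactant it bears N3, the nitrogen of an isocyano group. N3 stands between C7 and C9 and has a triple bond to C9. C9 is the end of the group and has no other bond. The drawing puts a formal positive charge on N3 and a formal negative charge on C9.

What else is on the ring? You find a methoxy group on a carbon meta to C7, with one ring carbon bearing hydrogen between that carbon and C7. Both ring neighbours of C7 bear hydrogen, so no substituent stands directly beside the reacting ring carbon. The methoxy group keeps all its bonds on both sides of the arrow.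

So what has to change? Two bonds do, one of each kind: C7-N3 breaks and C7-C9 forms. The triple bond of the group appears on both sides of the arrow, which means that the group stays in one piece as drawn and is attached by its other end in the product.

And what is new in `COc1ccc[c:7]([C:9]#[N:3])c1`? C7 now bears C9, N3 is the end atom of a cyano group, and the formal charges are gone.

On geometries from B3LYP-D3(BJ)/def2-SVP throughout: electronic energies in the gas phase, with barriers from the reactant at its lowest located minimum. The barrier of this step: 42.1 kcal/mol at B3LYP-D3(BJ)/def2-SVP; 39.3 kcal/mol at B3LYP-D3(BJ)/def2-TZVP; the move, -2.8 kcal/mol. The class's own record, 192 steps computed alike: a median move of -2.8 kcal/mol, eight of ten from -3.4 kcal/mol to -2.5 kcal/mol: this step lies inside that span. A next step of this class computed alike: its barrier at B3LYP-D3(BJ)/def2-SVP plus the class's median, give or take 0.6 kcal/mol, is what to expect at B3LYP-D3(BJ)/def2-TZVP: it held in eight of ten or more of these steps. For this step too the sum came within the allowance: 39.3 kcal/mol, 0.0 kcal/mol from its barrier at B3LYP-D3(BJ)/def2-TZVP.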